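`Fc1ccc([C:8]#[N+:7][CH2-:4])cc1.c1cc(C[C:1]#[CH:6])co1>>Fc1ccc([C:8]2=[N:7][CH2:4][CH:6]=[C:1]2Cc2ccoc2)cc1`

`Fc1ccc([C:8]#[N+:7][CH2-:4])cc1.COC(=O)OC[C:1]#[CH:6]>>COC(=O)OC[C:1]1=[CH:6][CH2:4][N:7]=[C:8]1c1ccc(F)cc1`

Read from left to right, both reactions drawn here are of one class: each is a 1,3-dipolar cycloaddition of a nitrile ylide to an alkyne.

Same in the 3-furyl member and the methoxycarbonyloxy member: the nitrile ylide, with a para-fluorophenyl ring on C8, C8 triple-bonded to N7, and N7 bonded to the methylene end C4. As drawn, N7 carries the plus charge and C4 the minus charge. The other partner in each is a terminal alkyne: C6 is the end carbon with its hydrogen, and C1 is the inner carbon, which carries a methylene carbon. The reacting atoms are the same in both as well. Two bonds form, C8-C1 and C4-C6, and no bond breaks. C1-C6 and C8-N7 each drop to a double bond.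

The one change sits on the methylene carbon attached to C1. In the 3-furyl member that carbon bears a furan ring, joined through the ring's 3-furyl position. In the methoxycarbonyloxy member it bears an oxygen that leads on to a carbonyl carbon and a methoxy group. The changed group is therefore on the neighbour of C1, one bond away from the reacting atoms.

Each product is a five-membered ring with one nitrogen. The ring runs C8, N7, C4, C6, C1. C8 keeps the para-fluorophenyl ring, and C1 keeps the methylene carbon with the changed group.

Both kinds of energy are computed on one set of geometries, optimised at B3LYP-D3(BJ)/def2-SVP, with the harmonic frequencies from there; at 1.0 kcal/mol or less a gap counts as too close to call; all barriers here come from one level, B3LYP-D3(BJ)/def2-SVP, in the gas phase; both members' barriers are counted from the separated molecules; 298.15 K and 1 atm, ideal gas, are the conditions of the free energies; from two separated molecules a barrier in free energy also counts the free motion that is lost when the two move as one at the saddle point, which the electronic energy leaves out.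

The 3-furyl member comes to a barrier of 3.7 kcal/mol in electronic energy, the methoxycarbonyloxy member to one of 2.5 kcal/mol: the methoxycarbonyloxy member has the lower barrier, by 1.2 kcal/mol.

In free energy the calculation gives 17.6 kcal/mol for the 3-furyl member and 15.3 kcal/mol for the methoxycarbonyloxy member: the methoxycarbonyloxy member has the lower barrier, by 2.3 kcal/mol.

The barriers move by +13.9 kcal/mol for the 3-furyl member and by +12.8 kcal/mol for the methoxycarbonyloxy member between electronic energy and free energy: the gap (the methoxycarbonyloxy member's barrier less the 3-furyl member's) goes from -1.2 kcal/mol to -2.3 kcal/mol and so moves by 1.1 kcal/mol.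

Among 164 counted pairs that 191 reactions of the class form, barriers move by 12.4 kcal/mol in the median, gaps by 0.5 kcal/mol, each taken without its sign; in eight of ten pairs the gap moves by 1.1 kcal/mol at most; the order that is called in electronic energy, in 113 pairs, stands in free energy in 100, is turned round in 1 and is too close to call in 12; this pair is one of those counted.

As for a further pair of this class, the gap in electronic energy stands for the gap in free energy, give or take 1.1 kcal/mol in eight cases of ten; a single barrier is another matter: its median move, 12.4 kcal/mol, is at least twice the gap's, 0.5 kcal/mol; these numbers leave aside how near the harmonic treatment comes to the truth.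

For this pair the gap's move is 1.1 kcal/mol: within the 1.1 kcal/mol that covers eight cases of ten; and the order stands: the lower barrier is the methoxycarbonyloxy member's in electronic energy and in free energy.

How often such an estimate holds was counted on some computed cases of the class; for further cases it may hold less often.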